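The forecaster saw the reaction as drawn, `C[N+:4](=[CH2:1])[N-:9]C(=O)C(F)(F)F.CO/[CH:8]=[CH:3]/C>>CO[C@H:8]1[CH2:1][N:4](C)[N:9](C(=O)C(F)(F)F)[C@@H:3]1C`, along with the bonds that change, the level and the medium. It saw no number of the calculation. As drawn, from left to right, this step is a 1,3-dipolar cycloaddition of an azomethine imine to an alkene. Partner A is `[CH2:1]=[N+:4](C)[N-:9]C(=O)C(F)(F)F`, which bears C1, N4 and N9, and partner B is `C/[CH:3]=[CH:8]/OC`, which bears C3 and C8. C1 is the methylene end of the dipole and is bonded to N4, which carries a methyl group. N9 carries the trifluoroacetyl group. In the alkene, C8 carries the methoxy group and C3 carries the methyl group. C1-C8 and N9-C3 are the new bonds, while C1-N4 drops to a single bond and C8-C3 drops to a single bond. The product contains a five-membered ring with two adjacent nitrogen atoms.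

The forecaster reasoned that C3 would be the electron-rich end of the double bond. It reasoned that the oxygen lone pair would stabilise positive charge at C8. It thought that the trifluoroacetyl group would damp N9, and it expected N9 to reach toward C3 with C1 closing on C8 only later. The N9-C3 distance should therefore be the shorter of the two forming bonds, and C1-C8 should be the longer. The forecaster judged the enol ether a good nucleophile and expected that to ease the electronic barrier. It reasoned that the entropy lost in bringing two molecules together would add to that barrier in free energy. The forecaster expected a central transition state because one bond would be fairly well developed while the other would still be long.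

How high does the path climb? Unless the sentence names something else, read every energy as free energy (harmonic, 1 M) at M06-2X/def2-TZVP on geometries from B3LYP-D3(BJ)/def2-SVP in the gas phase and every barrier as measured from the separated molecules. The transition state computed for this step is the endo one; the exo one lies lower in energy. Endo and exo go by the alkene's methyl group here, and not by its ether group. The barrier divides into the cost of distorting each partner and the interaction between the two distorted partners. The 20.2 kcal/mol of electronic energy to distort partner A, the 12.0 kcal/mol of electronic energy to distort partner B and the electronic interaction energy of -22.3 kcal/mol between them add up to the barrier of 9.9 kcal/mol in electronic energy above the separated molecules at B3LYP-D3(BJ)/def2-SVP in the gas phase. The electronic distortion energy of partner B at B3LYP-D3(BJ)/def2-SVP in the gas phase, 12.0 kcal/mol, is smaller than that of partner A, 20.2 kcal/mol. In the calculation, the step carries a barrier that comes to 31.4 kcal/mol above the separated molecules, in free energy (harmonic, 1 M) at M06-2X/def2-TZVP//B3LYP-D3(BJ)/def2-SVP in the gas phase. The blind forecast of 25.0 kcal/mol for the barrier in free energy (harmonic, 1 M) above the separated molecules at M06-2X/def2-TZVP//B3LYP-D3(BJ)/def2-SVP in the gas phase proved 6.4 kcal/mol too low. From reactants to product, the calculation reports a reaction energy of -23.9 kcal/mol between the separate, relaxed molecules of the two sides, in free energy (harmonic, 1 M) at M06-2X/def2-TZVP//B3LYP-D3(BJ)/def2-SVP in the gas phase.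

How long are the forming bonds at the transition state? The optimised structure has C1-C8 at 2.10 Å at the transition state, against C1-C8 at 1.54 Å at the product end of the path. The blind forecast of 2.35 Å for C1-C8 at the transition state proved 0.25 Å too long. The other new bond shows N9-C3 at 2.22 Å, against N9-C3 at 1.47 Å at the product end of the path. The blind forecast of 2.10 Å for N9-C3 at the transition state proved 0.12 Å too short, which counts as a hit. But the forecast that N9-C3 would lead and be the shorter forming bond does not hold: C1-C8 is the shorter at the transition state.

How far have the bonds come? For this question, the bond orders are of Wiberg's kind, in the IAO basis and the charges are IAO charges, at B3LYP-D3(BJ)/def2-SVP. Along the path the bonds change in one stage. The bond order of N9-C3 at the transition state, 0.30, is smaller than that of C1-C8, 0.44. Of the two bonds drawn double in the reactants, the optimised structure has a C1-N4 bond order of 1.33 at the transition state and a C8-C3 bond order of 1.40. Between the two molecules, partner A has taken up 0.14 e of charge at the transition state, and partner B has given up 0.14 e of charge at the transition state. C1-C8 stands at 44% of its change in bond order at the transition state, and N9-C3 stands at 31% of its change in bond order. The two forming bonds have made 38% of their change in bond order on average. The blind forecast that the transition state would be central does not hold: this is an early transition state.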